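The step: `[Pd+:1](<-[OH:5][B-:3]1([c:6]2ccc(F)cc2)OCCO1)(<-[P:4](c1ccccc1)(c1ccccc1)c1ccccc1)[c:2]1nc2c(n1CCC)nc(N)nc2O>>[Pd:1](<-[P:4](c1ccccc1)(c1ccccc1)c1ccccc1)([c:6]1ccc(cc1)F)([c:2]1n(c2c(c(O)nc(n2)N)n1)CCC)<-[OH:5][B:3]1OCCO1` The step is the transmetalation of an aryl boronate to palladium. Start at the fluorine and walk along the aryl ring to C6, which sits on B3. B3 also carries the diol ring and the hydroxyl O5, and O5 leads on to Pd1. The drawing leaves it out, but C6 bridges B3 and Pd1 from the start. The phosphine is triphenylphosphine, bound through P4. The remaining group on Pd1 is the purine, held at C2, with a propyl group on the ring nitrogen beside C2 and with amino and hydroxyl groups on the far ring. Behind both energies and geometries stands OrbMol v2, which is a neural network potential.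

The forecaster, given only the drawing, read the start as effectively a zwitterion, a cationic palladium holding a tetrahedral boronate through O5, with C6 already leaning into the open site opposite P4. Little reorganisation was expected, just a slide of C6 from B3 to palladium through the ring of palladium, O5, B3 and C6. The fluoroaryl group looked only mildly electron-poor, which left C6 a fair nucleophile, while the electron-poor purine kept palladium electrophilic and the strongly donating C2 loosened O5 on the opposite side, and together these pointed the forecaster to a low barrier. Charge separation was seen to collapse along the way, with boron returning to a trigonal state among its oxygen donors and palladium gaining a strong bond to carbon. The aryl group opposite P4 in the product was counted as a cost, yet the step was still judged clearly downhill. That downhill drive suggested a somewhat early saddle point, though the forecaster reasoned that the tight ring kept both contacts stretched.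

Now for the calculated path. The potential approximates ωB97M-V in def2-TZVPD. The bond Pd1-C6 is completed, and C6-B3 is lost. At the top of the barrier Pd1-C6 comes to 2.14 Å; it is 2.32 Å in the starting form and 2.03 Å in the final form. For the forming bond at the transition state the guess stood at 2.18 Å, 0.04 Å too long. C6-B3 is 1.65 Å in the starting form and 2.02 Å at the top of the barrier. For the breaking bond at the transition state the forecast came to 1.82 Å, 0.20 Å too short. Then look at the rest of the metal's surroundings. Around Pd1, C6 faces P4 and O5 faces C2 at the top of the barrier. The angle C2-Pd1-O5 reads 175° at the top of the barrier, against 169° in the starting form and 178° in the final form. The angle Pd1-C6-B3 is 82° in the starting form and 77° at the top of the barrier. In the starting form Pd1-C2 is 1.95 Å, at the top of the barrier 1.97 Å, in the final form 1.96 Å. At the top of the barrier Pd1-P4 stands at 2.33 Å; it is 2.27 Å in the starting form and 2.39 Å in the final form.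

Barriers count from the first minimum, in gas-phase electronic energy. The step climbs over a barrier of 10.5 kcal/mol. The path started from a single initial conformer. The guess of 10.0 kcal/mol for the barrier turned out 0.5 kcal/mol too low. The end lies 6.6 kcal/mol below the start, leaving 17.1 kcal/mol for the reverse step. For the end minus the start the guess stood at -13.0 kcal/mol, 6.4 kcal/mol too low. This is one step of the cycle, from a complex treated as already formed.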